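`c1coc([C:2](=[CH2:1])/[CH:6]=[CH:5]\[CH3:8])n1`

H8-C1 forms and H8-C8 breaks: these are the two bonds that the step has to deal with. The whole change is `c1coc([C:2](=[CH2:1])/[CH:6]=[CH:5]\[CH3:8])n1>>c1coc(/[C:2]([CH3:1])=[CH:6]/[CH:5]=[CH2:8])n1`.

Where does the hydrogen start, and where does it end? In the reactant `c1coc([C:2](=[CH2:1])/[CH:6]=[CH:5]\[CH3:8])n1`, H8 belongs to the methyl group C8, which hangs on C5. C1 is the methylene end of the double bond to C2, and C2 also bears the oxazole ring. In the product `c1coc(/[C:2]([CH3:1])=[CH:6]/[CH:5]=[CH2:8])n1`, C1 has become a methyl group and C8 a methylene end.

What happens to the carbon chain in between? C2-C1 drops to a single bond and C6-C2 rises to a double bond. C5-C6 drops to a single bond and C8-C5 rises to a double bond. The oxazole ring is drawn the same on both sides of the arrow.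

Where do the geometries come from? The saddle point and the minima on either side of it were optimised at B3LYP-D3(BJ)/def2-SVP in the gas phase, and every other level named below is a single point on those structures. For the energies a convention is needed: barriers are counted from the reactant at its lowest located minimum; unless something else is named they are given in electronic energy, in the gas phase, at B3LYP-D3(BJ)/def2-SVP.

How much does the barrier depend on the level at which it is evaluated, and in which direction does each change of level take it? The dispersion term comes before anything else: at B3LYP-D3(BJ)/def2-SVP, in electronic energy, the D3(BJ) dispersion term moves the barrier, counted from the reactant at its lowest located minimum, by 0.6 kcal/mol, which counts as about the same.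

What does another basis set do, with everything else kept? For this saddle point, in electronic energy in the gas phase, the change from B3LYP-D3(BJ)/def2-SVP to B3LYP-D3(BJ)/6-31G(d)//B3LYP-D3(BJ)/def2-SVP raises the barrier, counted from the reactant at its lowest located minimum, by 1.5 kcal/mol.

Next in line is a level with a range-separated functional, taken with two basis sets. With the basis set of the geometry, in electronic energy in the gas phase, the change from B3LYP-D3(BJ)/def2-SVP to ωB97X-D/def2-SVP//B3LYP-D3(BJ)/def2-SVP raises the barrier, counted from the reactant at its lowest located minimum, by 2.9 kcal/mol. With the triple-zeta basis set, in electronic energy in the gas phase, the change from B3LYP-D3(BJ)/def2-SVP to ωB97X-D/def2-TZVP//B3LYP-D3(BJ)/def2-SVP raises the barrier, counted from the reactant at its lowest located minimum, by 4.1 kcal/mol.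

One level remains. Here, in electronic energy in the gas phase, the change from B3LYP-D3(BJ)/def2-SVP to M06-2X/def2-TZVP//B3LYP-D3(BJ)/def2-SVP raises the barrier, counted from the reactant at its lowest located minimum, by 4.1 kcal/mol.

How high, then, is the barrier itself at each of these levels? For the hydrogen shift from C8 to C1, with the saddle point and the minima on both sides kept as optimised at B3LYP-D3(BJ)/def2-SVP, the barrier in electronic energy above the reactant at its lowest located minimum in the gas phase comes to 30.7 kcal/mol at B3LYP-D3(BJ)/def2-SVP, 31.3 kcal/mol at B3LYP/def2-SVP, 32.2 kcal/mol at B3LYP-D3(BJ)/6-31G(d), 34.9 kcal/mol at M06-2X/def2-TZVP, 33.6 kcal/mol at ωB97X-D/def2-SVP and 34.8 kcal/mol at ωB97X-D/def2-TZVP.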